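`C[C:7]1=[C:3](c2ccncc2)[CH2:5][S:9](=O)(=O)[CH2:8]1`

Two bonds have to break, C5-S9 and C8-S9. What has to be made is two double bonds: C5-C3 rises to a double bond and C7-C8 rises to a double bond, while C3-C7 drops to a single bond. As drawn, the reactant `C[C:7]1=[C:3](c2ccncc2)[CH2:5][S:9](=O)(=O)[CH2:8]1` is a five-membered ring of C7, C3, C5, S9 and C8, with a methyl group on C7 and a pyridine ring on C3. The products are the diene `C=C(C)C(=C)c1ccncc1` and sulfur dioxide.

The saddle point of this step and the minima on both sides were optimised at B3LYP-D3(BJ)/def2-SVP, and every other level named below is a single point on those geometries. How high is the barrier at each level? What reaction energy does each level give? And how far does each barrier stand from the one at the level of the geometries? Barriers are counted from the reactant at its lowest located minimum; unless something else is named they are given in electronic energy, in the gas phase, at B3LYP-D3(BJ)/def2-SVP.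

For the passage from the ring to the saddle point, the calculation gives a barrier of 20.5 kcal/mol in electronic energy above the reactant at its lowest located minimum at B3LYP-D3(BJ)/def2-SVP in the gas phase. Changing only the basis set on those structures yields a barrier of 24.1 kcal/mol in electronic energy above the reactant at its lowest located minimum at B3LYP-D3(BJ)/6-31G(d)//B3LYP-D3(BJ)/def2-SVP in the gas phase. Another functional on the basis set of the geometries gives a barrier of 29.3 kcal/mol in electronic energy above the reactant at its lowest located minimum at ωB97X-D/def2-SVP//B3LYP-D3(BJ)/def2-SVP in the gas phase. Keeping that functional and taking the remaining basis set, the result is a barrier of 30.8 kcal/mol in electronic energy above the reactant at its lowest located minimum at ωB97X-D/6-311+G(d,p)//B3LYP-D3(BJ)/def2-SVP in the gas phase. A third functional on that basis set gives a barrier of 29.1 kcal/mol in electronic energy above the reactant at its lowest located minimum at M06-2X/6-311+G(d,p)//B3LYP-D3(BJ)/def2-SVP in the gas phase.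

Now the reaction energies, with the ring on one side and the diene and sulfur dioxide on the other. The level at which the geometries were found yields a reaction energy in electronic energy between the separate, relaxed molecules of the two sides at B3LYP-D3(BJ)/def2-SVP in the gas phase that comes to 9.8 kcal/mol. The single point with the other basis set yields a reaction energy in electronic energy between the separate, relaxed molecules of the two sides at B3LYP-D3(BJ)/6-31G(d)//B3LYP-D3(BJ)/def2-SVP in the gas phase that comes to 13.8 kcal/mol. Next in the same order stands a reaction energy in electronic energy between the separate, relaxed molecules of the two sides at ωB97X-D/def2-SVP//B3LYP-D3(BJ)/def2-SVP in the gas phase that comes to 14.3 kcal/mol. Then comes a reaction energy in electronic energy between the separate, relaxed molecules of the two sides at ωB97X-D/6-311+G(d,p)//B3LYP-D3(BJ)/def2-SVP in the gas phase that comes to 14.5 kcal/mol. The last entry is a reaction energy in electronic energy between the separate, relaxed molecules of the two sides at M06-2X/6-311+G(d,p)//B3LYP-D3(BJ)/def2-SVP in the gas phase that comes to 14.8 kcal/mol.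

How far does each single point stand from the barrier at the level of the geometries? For the first of them, in electronic energy in the gas phase, the change from B3LYP-D3(BJ)/def2-SVP to B3LYP-D3(BJ)/6-31G(d)//B3LYP-D3(BJ)/def2-SVP raises the barrier, counted from the reactant at its lowest located minimum, by 3.7 kcal/mol. Taking the next in the same order, in electronic energy in the gas phase, the change from B3LYP-D3(BJ)/def2-SVP to ωB97X-D/def2-SVP//B3LYP-D3(BJ)/def2-SVP raises the barrier, counted from the reactant at its lowest located minimum, by 8.8 kcal/mol. For the one after it, in electronic energy in the gas phase, the change from B3LYP-D3(BJ)/def2-SVP to ωB97X-D/6-311+G(d,p)//B3LYP-D3(BJ)/def2-SVP raises the barrier, counted from the reactant at its lowest located minimum, by 10.3 kcal/mol. Finally, in electronic energy in the gas phase, the change from B3LYP-D3(BJ)/def2-SVP to M06-2X/6-311+G(d,p)//B3LYP-D3(BJ)/def2-SVP raises the barrier, counted from the reactant at its lowest located minimum, by 8.6 kcal/mol.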